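`C[N+:8]([CH-:2][C:5](C1CC1)=[CH2:6])=[CH2:7]`

A: One bond has to be made and none broken: C7-C6, in `C[N+:8]([CH-:2][C:5](C1CC1)=[CH2:6])=[CH2:7]>>C[N:8]1[CH:2]=[C:5](C2CC2)[CH2:6][CH2:7]1`.

B: Where do those two carbons stand on the left?

A: C7 is the methylene end on N8, joined to it by a double bond. C6 is the methylene end on C5, also joined by a double bond. The chain runs C7, N8, C2, C5, C6.

B: And the charges as drawn?

A: N8 bears the formal positive charge and C2 the formal negative one. On the right neither atom bears a charge.

B: Is there a ring on the left?

A: Only the cyclopropyl ring, a three-membered ring on C5, and it is drawn intact on the right.

B: What does the new bond do to the chain?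

A: It closes a five-membered ring of N8, C2, C5, C6 and C7. N8-C7 drops to a single bond, C5-C6 drops to a single bond, and C2-C5 rises to a double bond. C7 and C6 each stay methylene carbons as drawn, now joined to each other. The methyl group stays on N8 and the cyclopropyl group stays on C5, on both sides of the arrow.

B: What do we call the step?

A: The step drawn here, read from left to right, is a 1,5-electrocyclisation of a C-vinyl azomethine ylide.

B: From what are the numbers counted?

A: Barriers are counted from the minimum at the reactant end of the path; unless something else is named they are given in electronic energy, in the gas phase, at B3LYP-D3(BJ)/def2-SVP. Charges are IAO charges and bond orders are Wiberg bond orders in the IAO basis.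

B: Take the pair C7 and C6 on the path. How far apart are they, and at what energy?

A: At 25% of the stretch of the path in which the bonds change the electronic energy at B3LYP-D3(BJ)/def2-SVP in the gas phase is 9.0 kcal/mol above the minimum at the reactant end of the path, with C7-C6 at 2.59 Å (bond order 0.34).

B: Where does the transition state lie?

A: The transition state comes at 34% of the stretch of the path in which the bonds change. Judged by how far the bond change has come at the transition state, 31% (under 40% early, over 60% late), the transition state is early; the per cent of the stretch says where it lies on the way, which is another measure.

B: How high is the barrier there?

A: The calculation gives a 9.7 kcal/mol barrier in electronic energy above the minimum at the reactant end of the path at B3LYP-D3(BJ)/def2-SVP in the gas phase. Beside it stands a 9.3 kcal/mol barrier in electronic energy above the minimum at the reactant end of the path at ωB97M-V/def2-TZVP//B3LYP-D3(BJ)/def2-SVP in the gas phase. Along the path the bonds change in one stage.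

B: Where on the stretch does C7-C6 reach the midpoint of its change?

A: C7-C6 is half changed at 49% of the stretch of the path in which the bonds change.

B: Then what do C7 and C6 show at the next point to look at?

A: At 76% of the stretch of the path in which the bonds change the electronic energy at B3LYP-D3(BJ)/def2-SVP in the gas phase is 7.4 kcal/mol below the minimum at the reactant end of the path, with C7-C6 at 1.99 Å (bond order 0.85). The point at 76% of that stretch is not the path's end: its energy stands 32.6 kcal/mol above the minimum at the product end of the path. The step has a reaction energy of -40.0 kcal/mol in electronic energy between the minima at the two ends of the path at B3LYP-D3(BJ)/def2-SVP in the gas phase.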